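Start with what the forecaster could see, and what it could not. It had the structures, the bonds that change, the level and the medium. It had no number from the calculation, and neither do you yet.

Here is the step: `COC(=O)[N:6]=[N+:5]=[N-:2].CS[C:1]#[C:3]C>>COC(=O)[n:6]1[n:5][n:2][c:3](C)[c:1]1SC`. The step drawn here, read from left to right, is a 1,3-dipolar cycloaddition of an azide to an alkyne. Partner A is `COC(=O)[N:6]=[N+:5]=[N-:2]`, which bears N2, N5 and N6, and partner B is `C[C:3]#[C:1]SC`, which bears C1 and C3. Read the drawing with me. N6 carries the ester group, C1 carries the methylthio group, and C3 carries a methyl group. The product holds a five-membered ring of three nitrogens and two carbons. N6-C1 and N2-C3 are the new bonds that close it.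

So what would a chemist make of this drawing? The forecaster reasoned that the ester group would draw electron density from the azide and, mistakenly, that this would leave N6 the less nucleophilic end, when in an azide the substituted nitrogen, here N6, is the more nucleophilic one. It reasoned that the sulfur on C1 would polarise the alkyne and give C3 the greater electron density. The forecaster expected N2-C3 to be the shorter of the two forming bonds at the transition state, and it expected N6-C1 to stay somewhat longer. The forecaster thought that both forming bonds would still be long compared with those of the product. The forecaster reasoned that a strongly exothermic step should have an early transition state.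

What about the height? The forecaster judged that the ester group and the sulfur should make this pairing easier electronically, and that the internal alkyne would add some cost. The forecaster concluded that the barrier would sit somewhat under that of an unactivated case. It guessed one figure for the barrier and one for each forming bond.

Now open the calculation. How high is the climb? Energies are given in electronic energy at ωB97M-V/def2-TZVP//B3LYP-D3(BJ)/def2-SVP in the gas phase and a barrier is counted from the complex of the two partners, unless something else is named. Then the barrier itself: one set of structures, the saddle point and the minima on both sides as optimised at B3LYP-D3(BJ)/def2-SVP, gives a barrier in electronic energy above the complex of the two partners in the gas phase of 20.5 kcal/mol at B3LYP-D3(BJ)/def2-SVP, 17.4 kcal/mol at B3LYP/6-31G(d), 21.6 kcal/mol at B3LYP-D3(BJ)/def2-TZVP, 26.5 kcal/mol at ωB97X-D/def2-TZVP and 26.1 kcal/mol at ωB97M-V/def2-TZVP. The blind forecast of 24.0 kcal/mol for the barrier in electronic energy above the complex of the two partners at ωB97M-V/def2-TZVP//B3LYP-D3(BJ)/def2-SVP in the gas phase was 2.1 kcal/mol too low.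

What does reaching the saddle point cost each partner? The electronic distortion energy of partner B at B3LYP-D3(BJ)/def2-SVP in the gas phase, 10.3 kcal/mol, is smaller than that of partner A, 22.7 kcal/mol. Set against those costs is an electronic interaction energy of -20.9 kcal/mol between the two distorted partners at the transition state at B3LYP-D3(BJ)/def2-SVP in the gas phase. And the frontier orbitals of the two partners? The gap from the HOMO of partner A to the LUMO of partner B at B3LYP-D3(BJ)/def2-SVP, 8.3 eV, is larger than the gap from the HOMO of partner B to the LUMO of partner A at B3LYP-D3(BJ)/def2-SVP, 4.3 eV. For the whole step, the calculation reports a reaction energy of -58.5 kcal/mol at ωB97M-V/def2-TZVP//B3LYP-D3(BJ)/def2-SVP in the gas phase, in electronic energy, between the minima at the two ends of the path.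

Now take the saddle point itself. The optimised structure has N6-C1 measuring 2.51 Å at the transition state. The forecast of 2.30 Å for N6-C1 was 0.21 Å too short. Across the other forming bond you find N2-C3 measuring 1.98 Å. The forecast of 2.15 Å for N2-C3 was 0.17 Å too long. For comparison, the path ends with N6-C1 measuring 1.39 Å at the product end of the path and N2-C3 measuring 1.37 Å.

Lengths are one measure, and there is another. Charges are IAO charges and bond orders are Wiberg bond orders in the IAO basis, at B3LYP-D3(BJ)/def2-SVP. How far have the new bonds come? The bond order of N6-C1 at the transition state, 0.16, is smaller than that of N2-C3, 0.40. Inside the partners, the saddle point carries an N5-N2 bond order of 2.09 at the transition state and a C1-C3 bond order of 2.32. N6-C1 stands at 14% of its change in bond order, and N2-C3 stands at 31% of its change in bond order. The two forming bonds have made 23% of their change in bond order on average. The blind forecast that the transition state would be early holds: the transition state is early.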